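`CO[CH:5]=[C:7]=O.CC(C)[CH:9]=[C:2]=O`

Study notes, groups on the reacting atoms: C5 carries a methoxy group and a hydrogen, C9 carries an isopropyl group and a hydrogen, and their neighbours C7 and C2 carry nothing beyond their oxygens, in `CO[CH:5]=[C:7]=O.CC(C)[CH:9]=[C:2]=O>>CO[C@@H:5]1[C:7](=O)[C@H:9](C(C)C)[C:2]1=O`. As drawn, from left to right, this step is a [2+2] cycloaddition of two ketenes to a cyclobutane-1,3-dione. The left side is two separate molecules, methoxyketene and isopropylketene. In methoxyketene, C5 is double-bonded to C7, and C7 is double-bonded to oxygen. In isopropylketene, C9 is double-bonded to C2, and C2 is double-bonded to oxygen. The right side is one molecule holding all the carbons of both ketenes. Two bonds form, and each joins the central carbon of one ketene to the substituted carbon of the other: C5-C2 is a new bond, and C7-C9 is a new bond. C5-C7 drops to a single bond, and C9-C2 drops to a single bond. Reading the ring in order gives C5, C7, C9, C2. C7 and C2 are its two ketone carbons, and they share no bond; C5 and C9 share none either. Both C5 and C9 are stereocentres in the product as drawn, each with its configuration written out. Electronic energies in the gas phase are used throughout; both levels are run on one set of geometries, from B3LYP-D3(BJ)/def2-SVP; reaction energies are differences between the separate, relaxed molecules of the two sides. At B3LYP-D3(BJ)/def2-SVP this step's reaction energy is -37.4 kcal/mol; at B3LYP-D3(BJ)/def2-TZVP it is -29.5 kcal/mol; the shift is +7.9 kcal/mol. In this class, with 52 steps counted, the shift has a median of +6.9 kcal/mol, eight of ten from +6.0 kcal/mol to +8.0 kcal/mol; this step is not among those counted; it lies inside that span. For a further step of this class, its reaction energy at B3LYP-D3(BJ)/def2-SVP plus 6.9 kcal/mol stands for the one at B3LYP-D3(BJ)/def2-TZVP, give or take 1.1 kcal/mol (how far the span above reaches from its median); what the margin covers is the shift's spread among the counted steps, not the error of either level. Applied to this step, the rule turns -37.4 kcal/mol into -30.5 kcal/mol (plus 6.9 kcal/mol); the calculation at B3LYP-D3(BJ)/def2-TZVP has -29.5 kcal/mol; 1.0 kcal/mol apart, inside the margin. B3LYP-D3(BJ)/def2-TZVP puts this step's reaction energy too high: on the same geometries ωB97M-V/def2-TZVP gives -36.4 kcal/mol.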